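`FC(F)(F)[C:2]#[N+:6][O-:5].CC[C:3](C(F)F)=[O:1]`

One group is swapped between these two reactions, and it is the group on C2: a trifluoromethyl group in one member, a vinyl group in the other. Everything else stays put, including the ketone partner, which carries an ethyl group and a difluoromethyl group on C3. The trifluoromethyl reaction as drawn is `FC(F)(F)[C:2]#[N+:6][O-:5].CC[C:3](C(F)F)=[O:1]>>CC[C@@:3]1(C(F)F)[O:5][N:6]=[C:2](C(F)(F)F)[O:1]1`, and the vinyl one is `C=C[C:2]#[N+:6][O-:5].CC[C:3](C(F)F)=[O:1]>>C=C[C:2]1=[N:6][O:5][C@:3](CC)(C(F)F)[O:1]1`.

Read the atoms off the drawing. The chain C2, N6, O5 adds across the carbonyl of the ketone, O1 and C3. Two bonds form, C2-O1 and O5-C3, and a five-membered ring closes. O1-C3 drops to a single bond. The swapped group sits directly on C2, an atom that takes on a new bond, and C3, the other carbon that does so, is joined to C2 through O1 in the product.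

Anyone planning this reaction has two questions. What does swapping the group on C2 do to the height of the barrier? And what happens at the transition state, at the new bond on that carbon and at the other one?

For the energies, the level is ωB97M-V/def2-TZVP//B3LYP-D3(BJ)/def2-SVP in the gas phase, the energies are given in electronic energy and a barrier is counted from the separated molecules, unless something else is named. On the barrier itself, from the vinyl member to the trifluoromethyl member the barrier in electronic energy above the separated molecules at ωB97M-V/def2-TZVP//B3LYP-D3(BJ)/def2-SVP in the gas phase goes up by 4.8 kcal/mol, from 8.3 kcal/mol to 13.1 kcal/mol. With the energies taken at the geometry level instead, the barrier in electronic energy above the separated molecules at B3LYP-D3(BJ)/def2-SVP in the gas phase for the trifluoromethyl member, 10.5 kcal/mol, is higher than that for the vinyl member, 6.1 kcal/mol.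

Where does each step end? The reaction energy in electronic energy between the separate, relaxed molecules of the two sides at ωB97M-V/def2-TZVP//B3LYP-D3(BJ)/def2-SVP in the gas phase for the vinyl member, -43.3 kcal/mol, and that for the trifluoromethyl member, -43.6 kcal/mol, are about the same.

Now the transition states, where the reacting atoms form a ring of five atoms in each member. The bond to look at next is C2-O1, the one on the carbon that carries the swapped group. How long is it in each member? C2-O1 at the transition state of the trifluoromethyl member, 1.93 Å, is shorter than that bond at the transition state of the vinyl member, 1.98 Å. Then comes O5-C3, on the other side of the ring, joining the oxygen of the chain to the ketone carbon. O5-C3 at the transition state of the trifluoromethyl member, 2.21 Å, is longer than that bond at the transition state of the vinyl member, 2.09 Å.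

Distances are one view of these structures, and the electrons give another. For those, the charges are IAO charges and the bond orders are of Wiberg's kind, in the IAO basis, at B3LYP-D3(BJ)/def2-SVP. Along the path, the transition state is early in both members. Within the trifluoromethyl member, C2-O1 and O5-C3 are about equally far along at the transition state of the trifluoromethyl member.

On to the atoms themselves, starting at C2, where the group sits. The charge on C2 at the transition state of the trifluoromethyl member, 0.10 e, is more negative than that at the transition state of the vinyl member, 0.19 e. O5 and C3 are the two ends of the second new bond. The two members are about the same in the charge on O5 and the charge on C3, all at the transition state. That leaves O1, the carbonyl oxygen, which takes the bond to C2. The charge on O1 at the transition state of the trifluoromethyl member, -0.40 e, is more positive than that at the transition state of the vinyl member, -0.44 e.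

How does the barrier go with the charge on O1 at the transition state?

In this pair the lower barrier in electronic energy above the separated molecules at ωB97M-V/def2-TZVP//B3LYP-D3(BJ)/def2-SVP in the gas phase goes with the more negative charge on O1 at the transition state.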